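The bonds to make and break stand in this drawing: `N#C[C-:1]([N+:2](c1ccccc1)=[CH2:6])[C:9](C(F)(F)F)=[O:4]>>N#C[C:1]1=[C:9](C(F)(F)F)[O:4][CH2:6][N:2]1c1ccccc1`. C6-O4 forms, and no bond breaks outright. N2-C6 drops to a single bond, C9-O4 drops to a single bond, and C1-C9 rises to a double bond. As drawn, from left to right, this step is a ring closure of an acyl azomethine ylide to a 4-oxazoline. The product carries a five-membered ring holding one nitrogen, one oxygen and three carbons, with the cyano group and the trifluoromethyl group on the two carbons of the ring double bond and the phenyl group on nitrogen.

How high is the climb to that ring? And when a chemist quotes one barrier for this closure, how far does the figure move with the kind of energy, the method and the surrounding medium?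

For a starting figure, the level is ωB97M-V/def2-TZVP//B3LYP-D3(BJ)/def2-SVP in the gas phase, the energies are given in electronic energy and a barrier is counted from the reactant at its lowest located minimum, unless something else is named. On that footing, the calculation finds an 8.0 kcal/mol barrier at ωB97M-V/def2-TZVP//B3LYP-D3(BJ)/def2-SVP in the gas phase, in electronic energy, above the reactant at its lowest located minimum. Zero-point energy comes next and gives an 8.1 kcal/mol barrier at ωB97M-V/def2-TZVP//B3LYP-D3(BJ)/def2-SVP in the gas phase, in electronic energy with zero-point energy, above the reactant at its lowest located minimum. Enthalpy brings a 7.6 kcal/mol barrier at ωB97M-V/def2-TZVP//B3LYP-D3(BJ)/def2-SVP in the gas phase, in enthalpy, above the reactant at its lowest located minimum. Free energy brings an 8.7 kcal/mol barrier at ωB97M-V/def2-TZVP//B3LYP-D3(BJ)/def2-SVP in the gas phase, in free energy (harmonic, 1 atm), above the reactant at its lowest located minimum. Going from electronic energy to free energy (harmonic, 1 atm) at B3LYP-D3(BJ)/def2-SVP in the gas phase moves the barrier, counted from the reactant at its lowest located minimum, by 0.7 kcal/mol: the two values count as about the same.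

The treatment of low modes after Grimme places each vibration's entropy between that of a harmonic oscillator and that of a free rotor, closer to the rotor the softer the vibration, and leaves zero-point energy and enthalpy harmonic. With that treatment the calculation arrives at an 8.6 kcal/mol barrier at ωB97M-V/def2-TZVP//B3LYP-D3(BJ)/def2-SVP in the gas phase, in free energy (low modes after Grimme, 1 atm), above the reactant at its lowest located minimum. The standard state is the final thing to switch, and the two free-energy treatments then give an 8.7 kcal/mol barrier at ωB97M-V/def2-TZVP//B3LYP-D3(BJ)/def2-SVP in the gas phase, in free energy (harmonic, 1 M), above the reactant at its lowest located minimum and an 8.6 kcal/mol barrier at ωB97M-V/def2-TZVP//B3LYP-D3(BJ)/def2-SVP in the gas phase, in free energy (low modes after Grimme, 1 M), above the reactant at its lowest located minimum.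

Now keep the geometries and change the method. On the geometries optimised at B3LYP-D3(BJ)/def2-SVP, the saddle point's and those of the minima on both sides, the barrier in electronic energy above the reactant at its lowest located minimum in the gas phase comes to 9.6 kcal/mol at B3LYP-D3(BJ)/def2-SVP, 8.7 kcal/mol at B3LYP/6-31G(d), 8.8 kcal/mol at B3LYP-D3(BJ)/6-31G(d), 8.9 kcal/mol at ωB97X-D/def2-SVP and 8.0 kcal/mol at ωB97M-V/def2-TZVP. Three of those numbers can be set against the first one. With B3LYP-D3(BJ)/def2-SVP as the reference, B3LYP/6-31G(d)//B3LYP-D3(BJ)/def2-SVP moves the barrier, counted from the reactant at its lowest located minimum, by no more than 0.9 kcal/mol, in electronic energy in the gas phase: the two values count as about the same. Next, with B3LYP-D3(BJ)/def2-SVP as the reference, B3LYP-D3(BJ)/6-31G(d)//B3LYP-D3(BJ)/def2-SVP moves the barrier, counted from the reactant at its lowest located minimum, by no more than 0.8 kcal/mol, in electronic energy in the gas phase: the two values count as about the same. Then, with B3LYP-D3(BJ)/def2-SVP as the reference, ωB97X-D/def2-SVP//B3LYP-D3(BJ)/def2-SVP moves the barrier, counted from the reactant at its lowest located minimum, by no more than 0.7 kcal/mol, in electronic energy in the gas phase: the two values count as about the same.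

And the surrounding medium? Four continuum settings remain to be read, two for each of two solvents. Going from the gas phase to a conductor-like polarizable continuum model of toluene at B3LYP-D3(BJ)/def2-SVP, in electronic energy, moves the barrier, counted from the reactant at its lowest located minimum, by 0.7 kcal/mol: the two values count as about the same. Likewise, going from the gas phase to the SMD (solvation model based on density) continuum model of toluene at B3LYP-D3(BJ)/def2-SVP, in electronic energy, moves the barrier, counted from the reactant at its lowest located minimum, by 0.2 kcal/mol: the two values count as about the same. For the other solvent, going from the gas phase to a conductor-like polarizable continuum model of acetonitrile at B3LYP-D3(BJ)/def2-SVP, in electronic energy, raises the barrier, counted from the reactant at its lowest located minimum, by 1.4 kcal/mol. Its second setting is this: going from the gas phase to the SMD (solvation model based on density) continuum model of acetonitrile at B3LYP-D3(BJ)/def2-SVP, in electronic energy, moves the barrier, counted from the reactant at its lowest located minimum, by 0.7 kcal/mol: the two values count as about the same.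

The ring closure has a reaction energy of -8.8 kcal/mol at ωB97M-V/def2-TZVP//B3LYP-D3(BJ)/def2-SVP in the gas phase, in electronic energy, between the minima at the two ends of the path. It also has a reaction energy of -3.2 kcal/mol at B3LYP-D3(BJ)/def2-SVP in the gas phase, in electronic energy, between the minima at the two ends of the path.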